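`[CH2:3]=[N+:4]=[N-:8].CC(C)[C:9]#[CH:5]>>CC(C)[C:9]1=[CH:5][CH2:3][N:4]=[N:8]1`

`CC(=O)[CH:3]=[N+:4]=[N-:8].CC(C)[C:9]#[CH:5]>>CC(=O)[C@H:3]1[N:4]=[N:8][C:9](C(C)C)=[CH:5]1`

As drawn, from left to right, either reaction is a 1,3-dipolar cycloaddition of a diazo compound to an alkyne.

Common to both reactions is the alkyne, whose terminal carbon C5 bears one hydrogen and whose internal carbon C9 bears an isopropyl group. Common to both as well is the diazo unit, a chain of C3, N4 and N8 with a formal positive charge on N4 and a formal negative charge on N8. The ends of that chain bond to the two alkyne carbons: C3-C5 forms and N8-C9 forms, in the same step, and no bond is drawn as breaking. C3-N4 drops to a single bond, and the triple bond C5-C9 becomes a double bond. The one group that is changed stands on C3. In the hydrogen member, C3 carries two hydrogens; in the acetyl member, it carries one hydrogen and an acetyl group, joined through its carbonyl carbon. The group thus sits directly on an atom at which a new bond forms. Each product is a neutral five-membered ring of C3, N4, N8, C9 and C5, with the isopropyl group on C9. In the product of the acetyl member, C3 is a stereocentre, drawn in one configuration.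

Both kinds of energy are asked on one set of geometries, optimised at B3LYP-D3(BJ)/def2-SVP, with the harmonic frequencies from there; the two barriers have one kind of zero: the separated molecules; two barriers that lie 1.0 kcal/mol or less apart count as too close to call; the level and the medium stay the same throughout: B3LYP-D3(BJ)/def2-SVP, in the gas phase; a free energy here means 298.15 K and an ideal gas at 1 atm for every molecule; from two separated molecules a barrier in free energy also counts the free motion that is lost when the two move as one at the saddle point, which the electronic energy leaves out.

The barriers in electronic energy are 13.4 kcal/mol for the hydrogen member and 14.4 kcal/mol for the acetyl member: 1.0 kcal/mol apart, and so too close to call.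

In free energy one finds a barrier of 26.0 kcal/mol for the hydrogen member and of 27.7 kcal/mol for the acetyl member: the hydrogen member has the lower one, by 1.7 kcal/mol.

From electronic energy to free energy the hydrogen member's barrier moves by +12.6 kcal/mol and the acetyl member's by +13.3 kcal/mol: the gap (the acetyl member's barrier less the hydrogen member's) goes from +1.0 kcal/mol to +1.7 kcal/mol and so moves by 0.7 kcal/mol.

Taking the counted pairs of the class together, 327 pairs of 313 reactions, a barrier's move has a median size of 12.8 kcal/mol, a gap's move one of 0.6 kcal/mol, and eight of ten gaps move by no more than 1.1 kcal/mol; the order that is called in electronic energy, in 226 pairs, stands in free energy in 196, is turned round in none and is too close to call in 30; the count holds this pair too.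

As for a further pair of this class, the gap in free energy is usually found within 1.1 kcal/mol of the gap in electronic energy; a single barrier is another matter: its median move, 12.8 kcal/mol, is at least twice the gap's, 0.6 kcal/mol; these numbers leave aside how near the harmonic treatment comes to the truth.

Worked on this pair: a move of 0.7 kcal/mol, within the 1.1 kcal/mol that eight of ten keep; in electronic energy the two are too close to call; in free energy the hydrogen member has the lower barrier.

How often such an estimate holds was counted on some computed cases of the class; for further cases it may hold less often.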